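The forecaster could see the two drawn structures, the list of bonds that change, and the method to be used. It could see no energy, no distance and no geometry of the saddle point. The starting material is `C/C(=N\O)C(N)=O`, an amide with an oxime next door, and the product is `CC(=C=O)N(N)O`, in which the former carbonyl carbon is part of a cumulated carbon-carbon-oxygen unit. With labels the step is `C/[C:2](=[N:3]\O)[C:9](=[O:8])[NH2:1]>>C[C:2]([N:3](O)[NH2:1])=[C:9]=[O:8]`.

Reading the drawings is simple enough. The amino nitrogen N1 sits on the carbonyl carbon C9. C9 is joined to C2, and C2 carries the oxime nitrogen N3, which bears a hydroxyl group. In the product N1 is attached to N3. So C9-N1 breaks and N1-N3 forms, and the four atoms C9, C2, N3 and N1 make up the ring of the transition state. In the drawings C9-C2 rises to a double bond and C2-N3 drops to a single bond. The methyl group on C2 and the hydroxyl group on N3 keep their places.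

From this the forecaster reasoned toward a costly step. It argued that the amide carbon-nitrogen bond would be stiffened by the sharing of the nitrogen lone pair with the carbonyl group. It expected the new nitrogen-nitrogen bond to be a weak one, since both atoms carry lone pairs that should repel each other. The forecaster thought that a migrating group in a four-membered ring would have to bond to two centres at once through poorly aligned orbitals. The forecaster judged the product to be a less stable arrangement than the starting material, so it expected a transition state that would look like the product. The old carbon-nitrogen bond should then be well stretched, and the new nitrogen-nitrogen contact should already be the shorter of the two distances. On the height of the climb the forecaster expected a large figure.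

Now to the geometry that the calculation gives. For the amide bond it finds C9-N1 at 1.36 Å at the reactant end of the path. At the saddle point it gives 1.77 Å for N1-N3 and 1.58 Å for C9-N1 at the transition state. The new bond settles with N1-N3 at 1.39 Å at the product end of the path.

How far has each bond changed at that point? A word on the bookkeeping is needed here: the bond orders are of Wiberg's kind, in the IAO basis and the charges are IAO charges, at B3LYP-D3(BJ)/def2-SVP. The calculation gives an N1-N3 bond order of 0.68 at the transition state and a C9-N1 bond order of 0.76. Counted as progress, N1-N3 has covered 63% of the way to its product bond order, and C9-N1 has covered 40% of the way to its product bond order. For the pair as a whole, on average the two forming and breaking bonds stand at 52% of their change in bond order. The carbon skeleton at the same point shows a C9-C2 bond order of 1.38 and a C2-N3 bond order of 1.11. As for the course of the path, along the path the bonds change in one stage.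

The charges say where the electrons of the travelling amino group stand. The calculation starts with N1 with a charge of -0.48 e at the reactant end of the path and N3 with a charge of -0.13 e. At the top it gives N1 with a charge of -0.31 e at the transition state and N3 with a charge of 0.01 e.

Then the energies, and for these a convention comes in: the level is ωB97M-V/def2-TZVP//B3LYP-D3(BJ)/def2-SVP in the gas phase and the energies are given in electronic energy, unless something else is named; a barrier is counted from the minimum at the reactant end of the path. For the whole step the calculation gives a reaction energy of 59.0 kcal/mol in electronic energy between the minima at the two ends of the path at ωB97M-V/def2-TZVP//B3LYP-D3(BJ)/def2-SVP in the gas phase. The climb to the four-membered ring comes out as a barrier of 85.9 kcal/mol in electronic energy above the minimum at the reactant end of the path at ωB97M-V/def2-TZVP//B3LYP-D3(BJ)/def2-SVP in the gas phase.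

That leaves the guesses, taken one at a time. On the new bond: the blind forecast of 1.75 Å for N1-N3 at the transition state came out 0.02 Å too short, which counts as a hit. On the old bond: the forecast of 1.95 Å for C9-N1 came out 0.37 Å too long. On where the saddle point lies along the path: the blind forecast that the transition state would be late does not hold: the transition state is central. On the height: the blind forecast of 63.0 kcal/mol for the barrier in electronic energy above the minimum at the reactant end of the path at ωB97M-V/def2-TZVP//B3LYP-D3(BJ)/def2-SVP in the gas phase came out 22.9 kcal/mol too low.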